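Start with the bonds to be made and broken in `c1cc([C:6]#[N+:3][S-:9])ccc1C1CC1.[CH:7]#[CH:1]>>c1cc(-[c:6]2[n:3][s:9][cH:1][cH:7]2)ccc1C1CC1`. C6-C7 and S9-C1 are the two new bonds. On the left, a three-atom unit runs from C6 through N3 to S9, with the positive formal charge on N3 and the negative one on S9. C6 carries the benzene ring with its cyclopropyl group. Each end of the unit takes one carbon of the alkyne. No bond breaks outright: C6-N3 and C7-C1 are drawn as triple bonds on the left, and both stand as ring bonds on the right. The product as drawn holds a five-membered ring with nitrogen and sulfur in it. As drawn, from left to right, this step is a 1,3-dipolar cycloaddition of a nitrile sulfide to an alkyne.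

Now, how high is the barrier of this step? From which point do you count it, and with which method? Take this convention: barriers are counted from the separated molecules; unless something else is named they are given in electronic energy, in the gas phase, at ωB97M-V/def2-TZVP//B3LYP-D3(BJ)/def2-SVP. On that footing, the saddle point stands at a barrier in electronic energy above the separated molecules at ωB97M-V/def2-TZVP//B3LYP-D3(BJ)/def2-SVP in the gas phase that comes to 10.5 kcal/mol.

Is that the only possible starting point? The two partners also form a complex, and you can count from that minimum. You then get a barrier in electronic energy above the complex of the two partners at ωB97M-V/def2-TZVP//B3LYP-D3(BJ)/def2-SVP in the gas phase that comes to 15.6 kcal/mol. How far apart do the two zeros lie? Counted from the complex of the two partners the barrier in electronic energy at B3LYP-D3(BJ)/def2-SVP in the gas phase is 6.3 kcal/mol higher than counted from the separated molecules. Keep basis-set superposition in mind: with a double-zeta basis, partners that sit close use each other's basis functions, so the complex and the saddle point both come out a few kcal/mol too low relative to the separated molecules.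

Next, hold every structure fixed and change the method alone. What do you get from each one? Keeping the structures of the saddle point and of the minima on both sides as B3LYP-D3(BJ)/def2-SVP gave them, the barrier in electronic energy above the separated molecules in the gas phase is 6.7 kcal/mol at B3LYP-D3(BJ)/def2-SVP, 12.3 kcal/mol at B3LYP/6-31G(d), 7.4 kcal/mol at PBE0-D3(BJ)/def2-TZVP, 10.1 kcal/mol at ωB97X-D/def2-SVP and 10.5 kcal/mol at ωB97M-V/def2-TZVP. How large is each shift against the method that made the geometries? Going from B3LYP-D3(BJ)/def2-SVP to B3LYP/6-31G(d)//B3LYP-D3(BJ)/def2-SVP, in electronic energy in the gas phase, raises the barrier, counted from the separated molecules, by 5.6 kcal/mol. Then, going from B3LYP-D3(BJ)/def2-SVP to ωB97X-D/def2-SVP//B3LYP-D3(BJ)/def2-SVP, in electronic energy in the gas phase, raises the barrier, counted from the separated molecules, by 3.5 kcal/mol. And going from B3LYP-D3(BJ)/def2-SVP to PBE0-D3(BJ)/def2-TZVP//B3LYP-D3(BJ)/def2-SVP, in electronic energy in the gas phase, moves the barrier, counted from the separated molecules, by 0.7 kcal/mol, which counts as about the same.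

Where does the step lead? The step has a -82.3 kcal/mol reaction energy in electronic energy between the minima at the two ends of the path at ωB97M-V/def2-TZVP//B3LYP-D3(BJ)/def2-SVP in the gas phase. The step shows a -75.4 kcal/mol reaction energy in electronic energy between the minima at the two ends of the path at B3LYP-D3(BJ)/def2-SVP in the gas phase.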